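Start from what the drawing shows: `C/[N+:4]([CH2-:5])=[CH:2]/[C:1](C)=[O:7].C/[CH:3]=[CH:8]\[N+](=O)[O-]>>C[N:4]1[CH2:5][C@@H:3](C)[C@@H:8]([N+](=O)[O-])[C@H:2]1[C:1](C)=[O:7]`. One partner is `C/[N+:4]([CH2-:5])=[CH:2]/[C:1](C)=[O:7]`. Its C2 carries the acetyl group, with C1 as the carbonyl carbon and O7 as its oxygen. C2 is double-bonded to N4 as drawn, N4 carries a methyl group and the formal positive charge, and C5 is a bare methylene end with the formal negative charge. The other partner is `C/[CH:3]=[CH:8]\[N+](=O)[O-]`: C8 carries the nitro group, C3 carries a methyl group, and the two share the double bond. On every path, C2 and C5 each take one end of that double bond, and the bond between C3 and C8 drops to a single bond, as does the bond between C2 and N4. The product of each path is a ring of five atoms with one nitrogen; the one from path 4 is `CC(=O)[C@@H]1[C@H]([N+](=O)[O-])[C@H](C)CN1C`.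

The fork has two parts. One is which ends meet: on paths 4 and 3, C2-C8 and C5-C3 form, and on paths 2 and 1, C2-C3 and C5-C8 form. The nitro-bearing carbon ends up next to the acetyl-bearing carbon in the products of paths 4 and 3, and next to the ring methylene in those of paths 2 and 1. The other part is the shape: paths 4 and 2 go through an exo transition state, paths 3 and 1 through an endo one, and in all four the acetyl carbonyl group is s-cis to the C2-N4 double bond.

The forecaster reasoned that the acetyl group would draw charge away from C2, leaving C5 as the most nucleophilic carbon of the first partner. It reasoned that C3, beta to the nitro group, was the most electrophilic carbon of the alkene. The forecaster expected that pairing C5 with C3 would outweigh everything else, and it expected paths 3 and 4 to lie below paths 1 and 2. The forecaster argued that paths 1 and 2 would force C2 onto C3 in a mismatch. The forecaster thought that the endo approach would bring the nitro group near the nitrogen and its positive charge, which it mistook for a developing one (the formal charge is there from the start and is lost as the ring forms). It expected endo to come in below exo within each pair. The forecaster expected that the barriers would rise in the order path 3, path 4, path 1, path 2.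

The setting, unless another is named: electronic energy, ωB97M-V/def2-TZVP//B3LYP-D3(BJ)/def2-SVP, the gas phase, with a barrier measured from the separated molecules. The blind forecast that the barriers would rise in the order path 3, path 4, path 1 and path 2 does not hold: in rising order of the barrier in electronic energy above the separated molecules at ωB97M-V/def2-TZVP//B3LYP-D3(BJ)/def2-SVP in the gas phase: path 1, -1.5 kcal/mol, and path 3, -1.4 kcal/mol, about the same; path 4, 1.2 kcal/mol, and path 2, 2.1 kcal/mol, about the same.

Now the transition states themselves. By bond order is meant the Wiberg bond order in the IAO basis, at B3LYP-D3(BJ)/def2-SVP. Start with the exo member of the C2-C8 and C5-C3 pairing, where the optimised structure has 2.65 Å for C2-C8 and 2.20 Å for C5-C3 at the transition state of path 4. The two forming bonds have made 27% of their change in bond order on average, and at the transition state of path 4, C2-C8 is less advanced than C5-C3.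

Next, the exo member of the other pairing has 2.43 Å for C2-C3 and 2.23 Å for C5-C8 at the transition state of path 2. The two forming bonds have made 33% of their change in bond order on average, and C5-C8 and C2-C3 are about equally far along at the transition state of path 2.

The endo member of the C2-C8 and C5-C3 pairing comes to 2.63 Å for C2-C8 and 2.19 Å for C5-C3 at the transition state of path 3. The two forming bonds have made 25% of their change in bond order on average, and C5-C3 is further along than C2-C8 at the transition state of path 3.

The endo member of the C2-C3 and C5-C8 pairing shows 2.25 Å for C2-C3 and 2.39 Å for C5-C8 at the transition state of path 1. The two forming bonds have made 31% of their change in bond order on average. The transition state is early in all four paths.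

How far apart do the barriers sit? The barrier in electronic energy above the separated molecules at ωB97M-V/def2-TZVP//B3LYP-D3(BJ)/def2-SVP in the gas phase of path 3 and that of path 1 lie 0.1 kcal/mol apart, which counts as about the same. Path 1 and path 3 lie too close to name a winner. For path 4, the barrier in electronic energy above the separated molecules at ωB97M-V/def2-TZVP//B3LYP-D3(BJ)/def2-SVP in the gas phase of path 4 lies 2.7 kcal/mol above that of path 1. For path 2, the barrier in electronic energy above the separated molecules at ωB97M-V/def2-TZVP//B3LYP-D3(BJ)/def2-SVP in the gas phase of path 2 lies 3.6 kcal/mol above that of path 1.

How even are the two forming bonds on each path? Across the four, in rising order of the synchronicity at the transition state: path 3, 0.54; path 4, 0.61; path 1, 0.80; path 2, 0.97.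

Then the product side: in rising order of the reaction energy in electronic energy between the separate, relaxed molecules of the two sides at ωB97M-V/def2-TZVP//B3LYP-D3(BJ)/def2-SVP in the gas phase: path 1, -60.3 kcal/mol, and path 3, -60.2 kcal/mol, about the same; path 4, -57.7 kcal/mol, and path 2, -57.5 kcal/mol, about the same. Does the reaction energy go along with the barrier here?

Among the four paths, in every pair that differs in both, the lower barrier in electronic energy above the separated molecules at ωB97M-V/def2-TZVP//B3LYP-D3(BJ)/def2-SVP in the gas phase goes with the lower reaction energy between the separate, relaxed molecules of the two sides.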